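`C[C@H:12]([C:2]#[CH:7])[O:13][CH:10]=O>>C[CH:12]=[C:2]=[CH2:7].O=[C:10]=[O:13]` is the first reaction and `C=[CH:1][CH:5](N)[O:3][N:11]=O>>N[CH:5]=[O:3].C=[CH:1][N:11]=O` is the second reaction. Each drawing has one open-chain molecule on the left and two fragments on the right.

The reactant of the first reaction, `C[C@H:12]([C:2]#[CH:7])[O:13][CH:10]=O`, is a formate ester of a secondary alcohol. Its central carbon C12 bears four different partners: a methyl group, a hydrogen, the ethynyl group that begins at C2, and the ester oxygen O13. C2 is joined by a triple bond to C7, and C7 is the terminal carbon of the alkyne with one hydrogen of its own. On the other side O13 is bonded to the formyl carbon C10, which holds a carbonyl oxygen and the hydrogen H10. Counting along the chain from H10 through C10, O13, C12 and C2 to C7 gives six atoms, and the reacting atoms form a ring of six at the saddle point when H10 meets C7. Two bonds break: C10-H10 breaks at the formyl group, and C12-O13 breaks between the alkyl part and the ester oxygen. One bond forms: C7-H10 forms at the alkyne terminus. The remaining bonds of the ring shift in order. O13-C10 rises to a double bond, C12-C2 rises to a double bond, and the triple bond between C2 and C7 is drawn double in the product. C10 ends with two double bonds to oxygen and nothing else, which is carbon dioxide, `O=[C:10]=[O:13]`. The hydrocarbon part becomes `C[CH:12]=[C:2]=[CH2:7]`, an allene in which C2 is doubly bonded to both neighbours, C7 has become a methylene end with the former H10 on it, and C12 keeps its methyl group and its hydrogen. The level is ωB97M-V/def2-TZVP on geometries from B3LYP-D3(BJ)/def2-SVP in the gas phase throughout; each barrier is counted from the minimum at the reactant end of the path. A frequency calculation at B3LYP-D3(BJ)/def2-SVP gives the zero-point and thermal terms; the temperature is 298.15 K. The barrier of the first reaction, kind by kind, in kcal/mol: 47.5 (electronic energy), 44.2 (with zero-point energy), 43.8 (enthalpy), 45.2 (free energy, harmonic, 1 atm), 44.9 (free energy, low modes after Grimme, 1 M).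

The reactant of the second reaction, `C=[CH:1][CH:5](N)[O:3][N:11]=O`, is a nitrite ester. Its central carbon C5 bears an amino group, a hydrogen, a vinyl group attached through C1, and the oxygen O3. O3 is bonded to N11, and N11 holds a terminal oxygen by a double bond. C1 is one end of the carbon-carbon double bond of the vinyl group, and the other end is an unlabelled methylene group. The reacting atoms C1, C5, O3 and N11 form a ring of four at the saddle point. Two bonds break here too: C5-C1 breaks, which frees the vinyl group from the central carbon, and O3-N11 breaks, which frees the nitroso group from the ester oxygen. One bond forms: C1-N11 forms and joins the two freed groups. C5-O3 rises to a double bond. C5 with its amino group, its hydrogen and the carbonyl oxygen is formamide, `N[CH:5]=[O:3]`; the vinyl group with N11 on C1 is nitrosoethene, `C=[CH:1][N:11]=O`. All six hydrogens stay on the atoms that bore them in the reactant: two on the methylene end, one on C1, one on C5 and two on the amino nitrogen. For the second reaction, in kcal/mol: 48.3 in electronic energy, 46.2 with zero-point energy, 46.0 as an enthalpy, 46.9 as a free energy (harmonic, 1 atm), 46.6 as a free energy (low modes after Grimme, 1 M). From 1 atm to 1 M neither free-energy barrier moves: in each reaction one species becomes one saddle point. The low modes' treatment after Grimme moves the first reaction's barrier by -0.3 and the second's by -0.3 kcal/mol in the last step, apart from the standard state.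

In the first reaction a hydrogen is among the atoms whose bonds form or break, in the second reaction none is; both start from one molecule and end as more than one. The drawings show other likenesses. In both reactants a carbon with one hydrogen carries an oxygen, a carbon-carbon multiple bond is attached to the same carbon, and the oxygen leads on to a doubly bonded oxygen through one atom in between. In both, two bonds break and one forms. The drawings also show differences. The unsaturated group is an alkyne in the formate ester and an alkene in the nitrite ester. The central carbon gives up its oxygen in the formate ester and keeps it in the nitrite ester, where it gives up the vinyl carbon. The ring of reacting atoms counts six in the first reaction and four in the second reaction. The moving group is a single hydrogen atom in the first reaction and a nitroso group in the second reaction. In the calculation, zero-point energy shifts the first reaction's barrier by -3.3 and the second reaction's by -2.1 kcal/mol; 1.2 kcal/mol lies between the two steps, and the lower one is the first reaction's. Each reactant as drawn holds six bonds to hydrogen, and the first reaction has six modes above 2,500 cm-1 in the reactant and five at the saddle point; the second has six and six; in both the first count equals the number of bonds to hydrogen atoms. C10-H10 breaks and C7-H10 forms at the one hydrogen that moves; of the two zero-point steps the modes above 2,500 cm-1 give -4.2 in the first reaction and -0.3 kcal/mol in the second, 3.9 kcal/mol apart, the lower in the first reaction; all other modes together give +0.9 in the first and -1.8 kcal/mol in the second. The zero-point step is the lower where a hydrogen is among the atoms whose bonds form or break, as in 78 of 100 pairs of this kind. The modes above 2,500 cm-1 are the stretches of the bonds to hydrogen; in the first reaction the hydrogen whose bond breaks has no such stretch at the saddle point, and that stretch's zero-point energy comes off the barrier. For the formate ester and its migrating hydrogen, -3.3 kcal/mol is the first reaction's zero-point step; the 830 reactions from one molecule, where a hydrogen goes from carbon to carbon, have a median of -3.7, with the first tenth at -5.2 and the last at -2.7 kcal/mol: it lies between the two tenths. Turning to the nitrite ester, the second reaction's zero-point step, -2.1 kcal/mol, lies between the first and the last tenth of the 2,894 reactions from one molecule with no hydrogen among the atoms whose bonds form or break, whose changing bonds close a ring of four: median -1.9, first and last tenth -3.3 and -0.8 kcal/mol. Between the ester that gives off carbon dioxide and the nitrite that splits into formamide and nitrosoethene, the first reaction's barrier less the second's is -0.8 kcal/mol in electronic energy and -1.7 kcal/mol in free energy (low modes after Grimme, 1 M): the gap moves by no more than 1.0 kcal/mol.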